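How does this oxygen-bridged ring, `Fc1ccccc1C1=C[C@@H]2C=C[C@H]1O2`, come apart, and which fragment leaves it?

Let us start with what the two paths share. Both begin from the same connectivity, `Fc1ccccc1[C:4]1=[CH:5][C@H:1]2O[C@@H:8]1[CH:9]=[CH:6]2`, a six-membered carbon ring spanned by an oxygen bridge. The bridge joins C1 and C8. Each of these two bridgehead carbons is bonded to one carbon of each double bond: C1 to C5 and C6, C8 to C4 and C9. C4 carries the fluorophenyl group, with its fluorine on the ring carbon next to the point of attachment, while C5 and C6 and C9 each carry a hydrogen. Each path breaks two carbon-carbon bonds, one at each bridgehead, and each ends with a furan ring around the oxygen and a separate alkyne.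

Now the fork. The two paths differ in which pair of carbons leaves. Path 2 runs `Fc1ccccc1[C:4]1=[CH:5][C@H:1]2O[C@@H:8]1[CH:9]=[CH:6]2>>Fc1ccccc1[C:4]#[CH:5].o1[cH:1][cH:6][cH:9][cH:8]1`. Here C1-C5 breaks and C8-C4 breaks, C4 and C5 depart with the fluorophenyl group, and the furan left behind is unsubstituted. Within that ring, C1-C6 rises to a double bond, C9-C8 rises to a double bond, and C6-C9 drops to a single bond, while in the departing fragment C4-C5 rises to a triple bond. Path 1 runs `Fc1ccccc1[C:4]1=[CH:5][C@@H:1]2O[C@H:8]1[CH:9]=[CH:6]2>>Fc1ccccc1-[c:4]1[cH:5][cH:1]o[cH:8]1.[CH:6]#[CH:9]`. Here C1-C6 breaks and C8-C9 breaks, C6 and C9 depart as acetylene, and the fluorophenyl group stays on the furan at C4. Within that ring, C1-C5 rises to a double bond, C4-C8 rises to a double bond, and C5-C4 drops to a single bond, while in the departing fragment C6-C9 rises to a triple bond. The reactants drawn for the two paths are mirror images, but either enantiomer can take either path.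

That leaves three open questions. How far has each breaking bond travelled at each transition state? How high is each barrier? And what tells the two transition states apart?

One convention comes in here: by bond order is meant the Wiberg bond order in the IAO basis, at B3LYP-D3(BJ)/def2-SVP. Take path 2 to begin with. Its saddle point shows lengths of 1.97 Å for C1-C5 and 2.35 Å for C8-C4 at the transition state of path 2. In terms of progress, C1-C5 has made 49% of its change in bond order, and C8-C4 has made 69% of its change in bond order.

Turn now to path 1. Its saddle point shows lengths of 2.24 Å for C1-C6 and 2.07 Å for C8-C9 at the transition state of path 1. Here C1-C6 has made 63% of its change in bond order, and C8-C9 has made 56% of its change in bond order.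

How high do these two saddle points lie? For the energies, what follows is electronic energy at ωB97M-V/def2-TZVP on geometries from B3LYP-D3(BJ)/def2-SVP in the gas phase wherever nothing else is named, with each barrier counted from the reactant at its lowest located minimum. With both structures in hand, the barrier in electronic energy above the reactant at its lowest located minimum at ωB97M-V/def2-TZVP//B3LYP-D3(BJ)/def2-SVP in the gas phase on path 2, 41.5 kcal/mol, and that on path 1, 41.5 kcal/mol, are about the same. As a gap, the barrier in electronic energy above the reactant at its lowest located minimum at ωB97M-V/def2-TZVP//B3LYP-D3(BJ)/def2-SVP in the gas phase of path 1 and that of path 2 lie 0.0 kcal/mol apart, which counts as about the same. Which path, then, does the calculation name? Path 1 and path 2 lie too close to name a winner.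

We can still compare the two transition states with each other. Where does each one stand along its own path? The transition state is central in both paths. Which breaking bond has come further on path 2? At the transition state of path 2, C8-C4 is further along than C1-C5, and C8-C4 at the transition state of path 2, 2.35 Å, is longer than C1-C5, 1.97 Å. And how do the two distances compare on path 1? C8-C9 at the transition state of path 1, 2.07 Å, is shorter than C1-C6, 2.24 Å.

What about the two pairs of products? For these, the reaction energy in electronic energy between the separate, relaxed molecules of the two sides at ωB97M-V/def2-TZVP//B3LYP-D3(BJ)/def2-SVP in the gas phase on path 2, 15.0 kcal/mol, is lower than that on path 1, 16.1 kcal/mol. A final pair of barriers remains for you to set beside the first: the barrier in electronic energy above the reactant at its lowest located minimum at B3LYP-D3(BJ)/def2-SVP in the gas phase on path 1, 36.6 kcal/mol, is higher than that on path 2, 35.3 kcal/mol.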